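`CCO[C:5]#[CH:4].C[BH:2]C`

Notes to self, one step. The ethoxy group sits on C5 through its oxygen, C4 at the other end of the triple bond bears one hydrogen, and two methyl groups sit on B2 beside the hydrogen H2. Drawn out: `CCO[C:5]#[CH:4].C[BH:2]C>>CCO[C:5](=[CH2:4])[B:2](C)C`. The step drawn here, read from left to right, is a hydroboration of an alkyne by a free monomeric borane, boron and hydrogen adding to one side over four centres. The left side has two molecules: a terminal alkyne carrying the ethoxy group, and a borane carrying two methyl groups. The right side has one molecule, an alkene. Two bonds are new there: C5-B2 and C4-H2. One is gone: B2-H2. H2 ends up on the hydrogen-bearing end of the alkyne, and C4 is now a methylene end. Boron ends up on the carbon bearing the ethoxy group. Oxygen and boron therefore stand on one alkene carbon, and the other alkene carbon carries only hydrogens. C5-C4 is drawn triple on the left and double on the right.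

Both reaction energies are taken between the separate, relaxed molecules of the two sides, the reactant side's energy being taken off the product side's; a single level serves throughout, B3LYP-D3(BJ)/def2-SVP in the gas phase, for geometries and harmonic frequencies too; in this class two molecules become one; each species counts as an ideal gas at 1 atm, 298.15 K. The electronic reaction energy of this step, -63.5 kcal/mol, becomes -49.4 kcal/mol in free energy: the correction amounts to +14.1 kcal/mol. Two molecules end as one, so free motion has turned into vibration: the entropy term alone comes to +10.4 kcal/mol; beside the entropy term stands +3.7 kcal/mol of zero-point energy and thermal enthalpy. Across all classes, over 22,021 computed steps in which two molecules become one (none larger than 28 non-hydrogen atoms), the corrections have their median at +18.1 kcal/mol; +16.1 kcal/mol to +19.7 kcal/mol holds four in five; for a similar step of a class not counted here: add 18.1 kcal/mol to its electronic reaction energy; margin 2.0 kcal/mol. That margin comes from the classes counted, most of them cycloadditions, and does not hold for every class: many steps that join two molecules add only about 15 kcal/mol. The 104 steps counted for this class have their median correction at +15.4 kcal/mol, and four in five of the corrections lie between +13.8 kcal/mol and +16.6 kcal/mol; this step lies inside that range. The reaction energy in free energy of a further step of this class is estimated by its electronic reaction energy plus 15.4 kcal/mol, the margin being 1.6 kcal/mol, as far as that range reaches from the median; it is the correction's spread that the margin measures: how accurate the reaction energy is at this level is another matter. On this step the coarser rule gives -45.4 kcal/mol against -49.4 kcal/mol computed: 4.0 kcal/mol apart, outside the coarser rule's margin of 2.0 kcal/mol. The class's rule yields -63.5 kcal/mol plus 15.4 kcal/mol, that is -48.1 kcal/mol, and leaves 1.3 kcal/mol to the computed -49.4 kcal/mol: inside the class's margin of 1.6 kcal/mol; here the class's rule comes nearer.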